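Groups at the reacting atoms, straight off the drawing: `[CH2:8]=[S+:5][O-:4].C[C:1](C)=[CH:3]C=O>>C[C:1]1(C)[O:4][S:5][CH2:8][C@@H:3]1C=O`. The step drawn here, read from left to right, is a 1,3-dipolar cycloaddition of a sulfine (a thiocarbonyl oxide) to an alkene. On the left, the sulfine is a chain of three atoms: C8 is a methylene end with two hydrogens, double-bonded to S5, which bears the positive formal charge, and S5 is singly bonded to O4, which bears the negative one. In the alkene, C1 carries two methyl groups, C3 carries one hydrogen and a formyl group, and C3-C1 is the double bond. On the right stands one neutral molecule with a ring of five atoms, in the order C1, O4, S5, C8, C3. Two bonds are new: C8-C3 forms and O4-C1 forms. C8-S5 drops to a single bond, and C3-C1 drops to a single bond. Neither S5 nor O4 bears a formal charge in the product, and C3 is drawn as a stereocentre with one configuration. One set of geometries, optimised at B3LYP-D3(BJ)/def2-SVP, serves both levels; the energies are electronic, in the gas phase; a reaction energy is the difference between the separate, relaxed molecules of the two sides. This step's reaction energy reads -42.2 kcal/mol at B3LYP-D3(BJ)/def2-SVP and -25.1 kcal/mol at B3LYP-D3(BJ)/def2-TZVP: the reaction energy shifts by +17.1 kcal/mol. In this class, with 512 steps counted, the median shift is +18.3 kcal/mol and eight of ten fall between +17.3 kcal/mol and +19.8 kcal/mol; this step is among those counted and lies under that span. For a further step of this class, the reaction energy at B3LYP-D3(BJ)/def2-TZVP is estimated as the one at B3LYP-D3(BJ)/def2-SVP plus 18.3 kcal/mol; the margin is 1.5 kcal/mol (how far the span above reaches from its median); what the margin covers is the shift's spread among the counted steps, not the error of either level. For this step the rule yields -42.2 kcal/mol plus 18.3 kcal/mol, that is -23.9 kcal/mol; the value computed at B3LYP-D3(BJ)/def2-TZVP is -25.1 kcal/mol, 1.2 kcal/mol away, inside the margin; a step beyond the span's end nearer the median can still lie inside the margin, which is the span's longer side.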